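In `C[C:4]#[N+:1][O-:6].O=C1C=CC(=O)N1C[CH:9]=[CH2:3]>>C[C:4]1=[N:1][O:6][CH2:3][C@H:9]1CN1C(=O)C=CC1=O`, a methyl group sits on C4, the nitrile carbon of the nitrile oxide. C4 is triply bonded to N1, which carries a formal positive charge, and N1 is joined to O6, which carries a formal negative charge. The reacting atoms of this partner are thus a chain of three, with a methyl group on one end and nothing beyond the oxygen on the other. The second partner is an allyl imide. C3 is a terminal methylene carbon, and C9 bears one hydrogen and a methylene group that links it to the nitrogen of a five-membered imide ring. That ring has two carbonyl groups on its nitrogen and a carbon-carbon double bond of its own, and it stands unchanged in the product. The new ring is therefore built on the allyl double bond, and the imide ring is a passenger on the methylene group at C9.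

Two bonds form in this cycloaddition, C4-C9 and O6-C3. The drawn orientation is plain from the labels: the nitrile carbon goes to the carbon that bears the substituent, and the oxygen goes to the terminal carbon. C9-C3 drops to a single bond. C4-N1 is drawn triple in the reactant and double in the product, and N1-O6 is drawn single on both sides. The product bears no formal charge. Its five-membered ring runs through C4, N1, O6, C3 and C9, with the methyl group still on C4 and the imide-bearing methylene group on C9. C9 now carries four different groups, and the product is drawn as one stereoisomer at that centre. At the saddle point the reacting atoms form a ring of five atoms.

Each number in a solvent rests on single points at the gas-phase geometries, in electronic energy at B3LYP-D3(BJ)/def2-SVP, and is set against the gas phase; the barrier is counted from the complex of the two partners; up to 0.5 kcal/mol counts as about the same. For this saddle point the calculation finds a barrier of 17.5 kcal/mol in the gas phase. The conductor-like model raises the barrier by 1.1 kcal/mol in acetonitrile and raises it by 0.6 kcal/mol in toluene. SMD raises the barrier by 1.1 kcal/mol in acetonitrile and raises it by 0.8 kcal/mol in toluene. The conductor-like model and SMD lie within 0.5 kcal/mol of each other in the barrier, for each solvent. By charge is meant the IAO charge. The labelled atoms are C4, N1 and O6 of the nitrile oxide and C9 and C3 of the allyl double bond; at them C4-C9 and O6-C3 form, C9-C3 drops to a single bond, C4-N1 is drawn double in the product, and N1-O6 is drawn single on both sides. The labelled atoms bear 0.13 e less charge, whatever its sign, at the transition state than at the reactant end of the path. Of every 100 steps computed alike whose labelled atoms bear over 0.10 e less charge, signs aside, at the transition state, acetonitrile in the conductor-like model lowers the barrier in 31, leaves it about the same in 36 and raises it in 33: this step is one of the 33 with the higher barrier; in SMD acetonitrile raises this step's barrier.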